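`COC[CH2:1][OH:8].C1CC1[N:7]=[CH2:2]>>COC[CH:1]=[O:8].C1CC1[NH:7][CH3:2]`

`C1COC([CH2:1][OH:8])O1.C1CC1[N:7]=[CH2:2]>>C1COC([CH:1]=[O:8])O1.C1CC1[NH:7][CH3:2]`

The pair shown is made of two reactions of a single class: from left to right as drawn, an uncatalysed transfer of two hydrogens from an alcohol to an imine each time.

A single group separates the two reactions: where the methoxymethyl member has a methoxymethyl group on C1, the 1,3-dioxolan-2-yl member has a 1,3-dioxolan-2-yl group, a five-membered ring with two oxygens, bonded through the ring carbon between those oxygens. On the left-hand side of each reaction stand two molecules. One is the alcohol, in which C1 bears O8, H1 and the varied group, and O8 bears H8. The other is the imine, with a double bond between C2 and N7 and a cyclopropyl group on N7; it is the same in both members. On the right-hand side stand an aldehyde and an amine, and the amine is again the same in both members. The right-hand side has the bonds H1-C2 and H8-N7, which the left-hand side lacks; H1-C1 and O8-H8 are gone. C1-O8 rises to a double bond, and C2-N7 drops to a single bond. The varied group sits directly on C1, an atom whose bonds change, on both sides: on the carbon bearing the hydroxyl oxygen at the left, on the carbonyl carbon of the aldehyde at the right. C2 and N7 belong to the other molecule, which holds no part of the varied group.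

Reaction energies are ranked with their signs, the more negative being the lower, and not ranked at 1.0 kcal/mol or less apart; the level B3LYP-D3(BJ)/def2-SVP and electronic energy are common to the four reaction energies; the structures of reactants and products were optimised once, in the gas phase, and both media use them; right-hand side less left-hand side, taken between the separate, relaxed molecules of the two sides: that is either member's reaction energy.

For the reaction energy in the gas phase the calculation returns -3.9 kcal/mol for the methoxymethyl member and -0.6 kcal/mol for the 1,3-dioxolan-2-yl member, so that the methoxymethyl member lies 3.3 kcal/mol lower.

Taken in a conductor-like polarizable continuum model of toluene, the reaction energy is -4.2 kcal/mol in the methoxymethyl member's case and -0.3 kcal/mol in the 1,3-dioxolan-2-yl member's: the methoxymethyl member is lower in reaction energy by 3.9 kcal/mol.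

Subtracting the methoxymethyl member's reaction energy from the 1,3-dioxolan-2-yl member's gives the energy of a formal exchange: the 1,3-dioxolan-2-yl member's reaction forwards, the methoxymethyl member's backwards.

On going from the gas phase to the conductor-like model of toluene the reaction energy of the methoxymethyl member shifts by -0.3 kcal/mol, the one of the 1,3-dioxolan-2-yl member by +0.3 kcal/mol; that takes the difference from +3.3 kcal/mol to +3.9 kcal/mol: a change of 0.6 kcal/mol.

In this class, where 133 pairs of 123 reactions are counted, 0.3 kcal/mol is the median size of a difference's change, 0.3 kcal/mol that of a reaction energy's shift; in eight pairs out of ten the change is 0.5 kcal/mol or less; of 91 pairs with a lower member in the gas phase, that member is still the lower in the conductor-like model of toluene in 91, the other one in none, and the call is too close in none; this pair is part of that count.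

For a pair of the class that was not counted, take the difference as it stands in the gas phase and use that value in the conductor-like model of toluene: eight pairs out of ten stay within 0.5 kcal/mol; the lower member stays the lower in 91 of 91 pairs that can be ranked; here the difference is no steadier than a single reaction energy, whose median shift is 0.3 kcal/mol against 0.3 kcal/mol; the accuracy of the continuum model is not what these counts test.

This pair: a change of 0.6 kcal/mol in the difference, outside the 0.5 kcal/mol that covers eight pairs in ten; the methoxymethyl member stays the lower member, in the gas phase and in the conductor-like model of toluene.

How often such an estimate holds was counted on some computed cases of the class; for further cases it may hold less often.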